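The ring in which the bonds change is the ring of six reacting atoms at the saddle point, a chair, and its atoms can be read off the reaction as drawn: `CC(C)(C)[C@H:3]([CH:9]=[CH2:2])[O:5][C:6](C(Cl)(Cl)Cl)=[NH:7]>>CC(C)(C)/[CH:3]=[CH:9]\[CH2:2][NH:7][C:6](C(Cl)(Cl)Cl)=[O:5]`. On the left, C3 is a stereocentre that bears a tert-butyl group, a hydrogen, the oxygen O5 and the vinyl carbon C9. C9 is doubly bonded to the terminal methylene carbon C2. O5 leads on to C6, which bears a trichloromethyl group and a double bond to N7, and N7 carries one hydrogen. Counting along the chain C2, C9, C3, O5, C6, N7 gives six atoms, with C2 at one end and N7 at the other, and these two ends are unbonded in the reactant.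

The product tells what must happen to this chain. N7-C2 forms, joining the two ends. O5-C3, the bond in the middle of the chain, breaks. On the side of the heteroatoms, C6-O5 rises to a double bond and N7-C6 drops to a single bond. On the carbon side, C3-C9 rises to a double bond and C9-C2 drops to a single bond. That makes one bond formed, one broken and four changed in order, all in the same step.

On the right, C3 is no longer a stereocentre: it is an alkene carbon that bears the tert-butyl group and is doubly bonded to C9. C2 is a methylene carbon between C9 and N7. C6 is a carbonyl carbon with O5 as its oxygen, and it is singly bonded to N7. No hydrogen changes its atom, and the tert-butyl and trichloromethyl groups keep their bonds to C3 and C6.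

Each number in a solvent rests on single points at the gas-phase geometries, in electronic energy at B3LYP-D3(BJ)/def2-SVP, and is set against the gas phase; the barrier is counted from the minimum at the reactant end of the path; up to 0.5 kcal/mol counts as about the same. The calculation finds a barrier of 36.8 kcal/mol in the gas phase for this rearrangement. The conductor-like model lowers the barrier by 2.1 kcal/mol in acetonitrile and lowers it by 1.1 kcal/mol in toluene. SMD lowers the barrier by 2.7 kcal/mol in acetonitrile and lowers it by 1.5 kcal/mol in toluene. Between the conductor-like model and SMD the barrier differs most for acetonitrile: by 0.6 kcal/mol, SMD's being the lower. The charges are IAO charges. The labelled atoms are, as drawn, C3, O5, C6, N7, C2 and C9, the atoms of the chain from the methylene end to the nitrogen, and at them N7-C2 forms, O5-C3 breaks, C6-O5 and C3-C9 rise to double bonds, and N7-C6 and C9-C2 drop to single bonds. The labelled atoms bear about as much charge, whatever its sign, at the transition state as at the reactant end of the path. In every 100 steps computed alike whose labelled atoms bear about as much charge, signs aside, at the transition state, acetonitrile in the conductor-like model lowers the barrier in 54, raises it in 13 and leaves it about the same in 33: this step belongs to the 54 with the lower barrier; in SMD acetonitrile lowers this step's barrier.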